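In the alkene `COC(OC)[C:4](C)=[CH2:2]`, C4 bears a methyl group and a dimethoxymethyl group, and C2 is a bare methylene end. In the other partner, `[CH:6]#[N+:9][CH2-:8]`, the positively charged N9 stands between C6, which carries one hydrogen, and the methylene end C8, which carries the negative charge. The reaction as drawn is `[CH:6]#[N+:9][CH2-:8].COC(OC)[C:4](C)=[CH2:2]>>COC(OC)[C@@:4]1(C)[CH2:8][N:9]=[CH:6][CH2:2]1`.

The step drawn here, read from left to right, is a 1,3-dipolar cycloaddition of a nitrile ylide to an alkene.

Two bonds form, C6-C2 and C8-C4. The product is a five-membered cyclic imine, and the drawing places a quaternary carbon at C4.

From these structures the forecaster reasoned that a nitrile ylide has a high-lying occupied orbital and a low-lying vacant one, so that it should pair well with an unactivated alkene. The forecaster expected the two groups on C4 to raise the barrier over that of ethylene, but not dramatically, since the new bond to C4 should still be open at the saddle point. For the overall change, the forecaster reasoned that one carbon-carbon pi bond and the charge-separated ylide would be traded for two carbon-carbon sigma bonds and a carbon-nitrogen double bond. It judged this a very favourable exchange, and it expected a penalty only from compression of the groups at the new quaternary center.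

To put numbers on the step, unless the sentence names something else, read every energy as electronic energy at ωB97M-V/def2-TZVP on geometries from B3LYP-D3(BJ)/def2-SVP in the gas phase and every barrier as measured from the separated molecules. The calculation finds an 8.3 kcal/mol barrier in electronic energy above the separated molecules at ωB97M-V/def2-TZVP//B3LYP-D3(BJ)/def2-SVP in the gas phase. On the height of the climb, the blind forecast of 9.0 kcal/mol for the barrier in electronic energy above the separated molecules at ωB97M-V/def2-TZVP//B3LYP-D3(BJ)/def2-SVP in the gas phase lies 0.7 kcal/mol over the calculated value and counts as a hit.

That figure is bare electronic energy, and other kinds of energy can be counted for the same saddle point. Zero-point energy is the energy of vibration that every molecule retains in its lowest vibrational state. With that term included, the calculation has a 10.0 kcal/mol barrier in electronic energy with zero-point energy above the separated molecules at ωB97M-V/def2-TZVP//B3LYP-D3(BJ)/def2-SVP in the gas phase. Enthalpy comes next, with a 9.2 kcal/mol barrier in enthalpy above the separated molecules at ωB97M-V/def2-TZVP//B3LYP-D3(BJ)/def2-SVP in the gas phase. Free energy then brings a 22.4 kcal/mol barrier in free energy (harmonic, 1 atm) above the separated molecules at ωB97M-V/def2-TZVP//B3LYP-D3(BJ)/def2-SVP in the gas phase. Treating the low modes differently yields a 22.6 kcal/mol barrier in free energy (low modes after Grimme, 1 atm) above the separated molecules at ωB97M-V/def2-TZVP//B3LYP-D3(BJ)/def2-SVP in the gas phase. The other standard state brings a 20.5 kcal/mol barrier in free energy (harmonic, 1 M) above the separated molecules at ωB97M-V/def2-TZVP//B3LYP-D3(BJ)/def2-SVP in the gas phase and a 20.7 kcal/mol barrier in free energy (low modes after Grimme, 1 M) above the separated molecules at ωB97M-V/def2-TZVP//B3LYP-D3(BJ)/def2-SVP in the gas phase.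

The level of theory can be varied as well, with the structures held fixed. One set of structures, the saddle point and the minima on both sides as optimised at B3LYP-D3(BJ)/def2-SVP, gives a barrier in electronic energy above the separated molecules in the gas phase of 5.3 kcal/mol at B3LYP-D3(BJ)/def2-SVP, 12.0 kcal/mol at B3LYP/6-31G(d), 3.9 kcal/mol at B3LYP-D3(BJ)/6-31G(d), 7.8 kcal/mol at B3LYP-D3(BJ)/def2-TZVP and 8.3 kcal/mol at ωB97M-V/def2-TZVP. Three of these levels can be set beside the level of the geometries. The first comparison changes both the functional's correction and the basis set: set against B3LYP-D3(BJ)/def2-SVP, B3LYP/6-31G(d)//B3LYP-D3(BJ)/def2-SVP raises the barrier, counted from the separated molecules, by 6.7 kcal/mol; both barriers are in electronic energy in the gas phase. The second keeps that basis set and restores the correction: set against B3LYP-D3(BJ)/def2-SVP, B3LYP-D3(BJ)/6-31G(d)//B3LYP-D3(BJ)/def2-SVP lowers the barrier, counted from the separated molecules, by 1.4 kcal/mol; both barriers are in electronic energy in the gas phase. The third changes the basis set alone: set against B3LYP-D3(BJ)/def2-SVP, B3LYP-D3(BJ)/def2-TZVP//B3LYP-D3(BJ)/def2-SVP raises the barrier, counted from the separated molecules, by 2.5 kcal/mol; both barriers are in electronic energy in the gas phase.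

The step leads to the cyclic imine. The path ends with a reaction energy of -71.7 kcal/mol in electronic energy between the minima at the two ends of the path at ωB97M-V/def2-TZVP//B3LYP-D3(BJ)/def2-SVP in the gas phase. The geometries' own level gives a reaction energy of -64.5 kcal/mol in electronic energy between the minima at the two ends of the path at B3LYP-D3(BJ)/def2-SVP in the gas phase. The two sides, taken apart, give a reaction energy of -76.0 kcal/mol in electronic energy between the separate, relaxed molecules of the two sides at ωB97M-V/def2-TZVP//B3LYP-D3(BJ)/def2-SVP in the gas phase. The blind forecast of -65.0 kcal/mol for the reaction energy in electronic energy between the separate, relaxed molecules of the two sides at ωB97M-V/def2-TZVP//B3LYP-D3(BJ)/def2-SVP in the gas phase lies 11.0 kcal/mol over the calculated value.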